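The forecaster reasoned from the structures alone, and its opening thought concerned the triple bond. The step under discussion, as drawn, is `N#CC[N:6]=[N+:3]=[N-:1].C[C:7]#[C:8]c1cc(F)cc(F)c1>>C[c:7]1[n:6](CC#N)[n:3][n:1][c:8]1-c1cc(F)cc(F)c1`. As drawn, from left to right, this step is a 1,3-dipolar cycloaddition of an azide to an alkyne. Partner A is `N#CC[N:6]=[N+:3]=[N-:1]`, which bears N1, N3 and N6, and partner B is `C[C:7]#[C:8]c1cc(F)cc(F)c1`, which bears C7 and C8. In partner A a cyanomethyl group stands on N6, N3 is the central nitrogen of the chain, and N1 is its terminal nitrogen. In partner B a methyl group stands on C7 and a difluorophenyl ring stands on C8. Two bonds form, N6-C7 and N1-C8. The product holds a ring of five atoms, with the methyl group and the cyanomethyl group on neighbouring ring atoms.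

The forecaster judged partner B to be an internal alkyne without strong activation, and it reasoned that such a partner should react sluggishly. The cyanomethyl group was thought to withdraw electrons from partner A, and the forecaster expected only slight help from that. The forecaster concluded that the barrier would carry the mark of this sluggishness. The forecaster argued that the aryl group should stabilize partial charge and radical character at C8. It mistook N1 for the more nucleophilic end of the azide, which is in fact the substituted nitrogen, N6. The forecaster concluded that N1-C8 would be further advanced than N6-C7, and it guessed a length for each bond. Both forming bonds should still be long at the transition state, with the triple bond only slightly bent. The forecaster inferred from this a central transition state, roughly midway along the path.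

The discussion now turns to computed values for this one step. The path has a single stage, and the saddle point on it has a single imaginary frequency of 387i cm-1. What follows is electronic energy at M06-2X/def2-TZVP on geometries from B3LYP-D3(BJ)/def2-SVP in the gas phase, with each barrier counted from the complex of the two partners, wherever nothing else is named. How high is the climb from the complex? The calculation arrives at a 27.8 kcal/mol barrier at M06-2X/def2-TZVP//B3LYP-D3(BJ)/def2-SVP in the gas phase, in electronic energy, above the complex of the two partners. The blind forecast of 26.5 kcal/mol for the barrier in electronic energy above the complex of the two partners at M06-2X/def2-TZVP//B3LYP-D3(BJ)/def2-SVP in the gas phase came out 1.3 kcal/mol too low, which counts as a hit. Beyond the saddle point the two partners have become the closed ring, and the calculation assigns that change a reaction energy of -65.0 kcal/mol at M06-2X/def2-TZVP//B3LYP-D3(BJ)/def2-SVP in the gas phase, in electronic energy, between the minima at the two ends of the path.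

Turning from energies to the frontier orbitals of the separate partners, partner A has the HOMO of partner A at -7.9 eV at B3LYP-D3(BJ)/def2-SVP and the LUMO of partner A at -1.6 eV at B3LYP-D3(BJ)/def2-SVP. Partner B has the HOMO of partner B at -6.6 eV at B3LYP-D3(BJ)/def2-SVP and the LUMO of partner B at -1.3 eV at B3LYP-D3(BJ)/def2-SVP. Across the pair, the gap from the HOMO of partner B to the LUMO of partner A at B3LYP-D3(BJ)/def2-SVP, 5.0 eV, is smaller than the gap from the HOMO of partner A to the LUMO of partner B at B3LYP-D3(BJ)/def2-SVP, 6.6 eV. The charges are IAO charges and the bond orders are of Wiberg's kind, in the IAO basis, at B3LYP-D3(BJ)/def2-SVP. Between the two partners, partner B has given up 0.03 e of charge at the transition state, and partner A has taken up 0.03 e of charge at the transition state. Within partner A, the substituted nitrogen carries a charge of -0.30 e on N6 at the reactant end of the path, then a charge of -0.22 e on N6 at the transition state. Within partner B, the methyl-bearing carbon carries a charge of -0.03 e on C7 at the reactant end of the path, then a charge of 0.01 e on C7 at the transition state.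

How long are the forming bonds at the saddle point? The optimised structure has N6-C7 measuring 2.22 Å. The forecast of 2.30 Å for N6-C7 came out 0.08 Å too long, which counts as a hit. At the aryl-bearing carbon, the geometry shows N1-C8 measuring 2.21 Å. The forecast of 2.15 Å for N1-C8 came out 0.06 Å too short, which counts as a hit. In the ring of the product, these two bonds appear as N6-C7 measuring 1.37 Å at the product end of the path and N1-C8 measuring 1.37 Å. In the motion across the saddle point, of the stretching of the two forming bonds in the imaginary mode, N6-C7 makes up 41%.

How far have the bonds come at the saddle point? The two forming bonds show a bond order of 0.26 for N6-C7 at the transition state and a bond order of 0.28 for N1-C8. The drawn multiple bonds show a bond order of 2.42 for C7-C8 and a bond order of 2.15 for N3-N1. On average the two forming bonds stand at 21% of their change in bond order, with a synchronicity of 0.98 at the transition state. At the transition state, N1-C8 and N6-C7 are about equally far along. The blind forecast that the transition state would be central does not hold: the transition state is early.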